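Notes, reactant end of the path: two separate molecules, every bond as drawn on the left. `COC(=O)C[N+:9](=[CH2:1])[O-:6].CN(C)C(=O)[C:3]#[N:5]>>COC(=O)C[N:9]1[CH2:1][N:5]=[C:3](C(=O)N(C)C)[O:6]1`

As drawn, from left to right, this step is a 1,3-dipolar cycloaddition of a nitrone to a cyano group.

Go through the left side atom by atom. In the first molecule, `COC(=O)C[N+:9](=[CH2:1])[O-:6]`, N9 carries the formal plus charge and has three neighbours: the methylene carbon C1, joined by a double bond; O6, which holds the formal minus charge; and a chain carbon leading to the methyl ester group. The two formal charges sit on adjacent atoms, and the molecule as a whole is neutral. In the second molecule, `CN(C)C(=O)[C:3]#[N:5]`, C3 and N5 share a triple bond. C3 also bears the carbonyl carbon of the dimethylamide group, and N5 has no other neighbour.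

Now the right side, `COC(=O)C[N:9]1[CH2:1][N:5]=[C:3](C(=O)N(C)C)[O:6]1`. Two bonds form: C1 goes to N5, and O6 goes to C3. Walk round the new ring: N9, C1, N5, C3, O6 and back to N9, five atoms, with no formal charge left anywhere. C1-N9 drops to a single bond. N5 and C3 are joined by a double bond as drawn, where the left side has a triple bond. Count neighbours as a check: C3 goes from two to three, N5 from one to two, and O6 from one to two. The ester chain stays on N9 and the amide group stays on C3.

Ground rules, so these notes still make sense when I reread them. Unless the sentence names something else, read every energy as electronic energy at B3LYP-D3(BJ)/def2-SVP in the gas phase and every barrier as measured from the complex of the two partners. The bond orders are of Wiberg's kind, in the IAO basis.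

Along the path, watch two pairs of atoms: C1 with N5, and O6 with C3. 4% of the way along the stretch of the path in which the bonds change, the electronic energy at B3LYP-D3(BJ)/def2-SVP in the gas phase lies 5.1 kcal/mol above the complex of the two partners; C1-N5 measures 2.53 Å (bond order 0.07), O6-C3 measures 2.42 Å (0.08).

Where on this stretch does the transition state lie? 52% of the stretch of the path in which the bonds change lies before the transition state. Judged by how far the bond changes have come, the transition state is early. The path runs in one stage.

How high is that transition state? The calculation gives a 15.9 kcal/mol barrier in electronic energy above the complex of the two partners at B3LYP-D3(BJ)/def2-SVP in the gas phase. Right beside it stands a 17.8 kcal/mol barrier in electronic energy above the complex of the two partners at ωB97M-V/def2-TZVP//B3LYP-D3(BJ)/def2-SVP in the gas phase.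

Past the transition state now. Back to the same pairs, C1 with N5 and O6 with C3. 97% of the way along the stretch of the path in which the bonds change, the electronic energy at B3LYP-D3(BJ)/def2-SVP in the gas phase lies 11.4 kcal/mol below the complex of the two partners; C1-N5 measures 1.52 Å (bond order 0.94), O6-C3 measures 1.45 Å (0.95).

From the point at 97% of that stretch the energy has 5.9 kcal/mol yet to fall to the minimum at the product end of the path. The calculation finds a -17.3 kcal/mol reaction energy in electronic energy between the minima at the two ends of the path at B3LYP-D3(BJ)/def2-SVP in the gas phase.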